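`O=C1C=C(Cl)C(=O)[CH:3]=[CH:6]1.C[C:5](=[O:2])[O:4][OH:12]`
`O=C1C=CC(=O)[CH:7]=[C:8]1Cl.C[C:5](=[O:2])[O:4][OH:12]`

Start with the quinone as drawn, `O=C1C=CC(=O)C(Cl)=C1`: a six-membered ring with two carbonyl groups opposite each other, two ring double bonds between them, and one chlorine on a ring carbon. One double bond, C3-C6 in the labels of path 1, carries a hydrogen on each carbon, and each of its carbons sits next to a carbonyl carbon. Nothing but hydrogen stands on C3 or C6, and the chlorine lies on the far side of a carbonyl carbon from C3. The other double bond, C7-C8 in the labels of path 2, has a hydrogen on C7 and the chlorine on C8, and both of its carbons also sit next to a carbonyl carbon.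

The reagent is peracetic acid, `C[C:5](=[O:2])[O:4][OH:12]`. Its chain runs C5, O4, O12, H12, with the carbonyl oxygen O2 and a methyl group on C5. On either path O12-O4 and O12-H12 break and H12-O2 forms. C5-O2 drops to a single bond and O4-C5 rises to a double bond, which leaves acetic acid, `CC(=O)O`.

The fork lies in the ring. On path 1, C6-O12 and C3-O12 form and C6-C3 drops to a single bond, giving the epoxide `O=C1C=C(Cl)C(=O)[C@@H:3]2[O:12][C@H:6]12`, with the chlorine still on the remaining ring double bond. On path 2, C8-O12 and C7-O12 form and C8-C7 drops to a single bond, giving the epoxide `O=C1C=CC(=O)[C@:8]2(Cl)[O:12][C@H:7]12`, with the chlorine on the epoxide carbon C8.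

The forecaster reasoned that the peracid would act as an electrophile and the double bond as the nucleophile. It reasoned that the flanking carbonyl groups would drain electron density from both double bonds. The forecaster thought that the chlorine would decide the contest. It argued that chlorine on C8 would pull electron density out of the double bond and give little back through its lone pairs. The chlorinated bond should then be the poorer nucleophile. The forecaster also expected repulsion between the incoming oxygen and the chlorine on path 2. It also thought that an epoxide carbon bearing both chlorine and oxygen would be destabilised. The forecaster expected that path 1 would have the lower barrier. It also guessed how wide the gap to path 2 would be.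

The level is ωB97M-V/def2-TZVP//B3LYP-D3(BJ)/def2-SVP in the gas phase and the energies are given in electronic energy, unless something else is named; a barrier is counted from the separated molecules. Now the two barriers. The blind forecast that path 1 would have the lower barrier holds: the barrier in electronic energy above the separated molecules at ωB97M-V/def2-TZVP//B3LYP-D3(BJ)/def2-SVP in the gas phase on path 2, 31.4 kcal/mol, is higher than that on path 1, 29.7 kcal/mol. The blind forecast of 2.5 kcal/mol for the gap by which path 1 would lie below the other, both barriers taken in electronic energy above the separated molecules at ωB97M-V/def2-TZVP//B3LYP-D3(BJ)/def2-SVP in the gas phase, came out 0.8 kcal/mol too large, which counts as a hit.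

Set side by side, the barrier in electronic energy above the separated molecules at ωB97M-V/def2-TZVP//B3LYP-D3(BJ)/def2-SVP in the gas phase of path 2 lies 1.7 kcal/mol above that of path 1, and path 1 is favoured over path 2, of the paths computed. For a second look at the two barriers, the barrier in electronic energy above the separated molecules at B3LYP-D3(BJ)/def2-SVP in the gas phase on path 1, 17.7 kcal/mol, and that on path 2, 17.5 kcal/mol, are about the same. Across the whole reaction, the reaction energy in electronic energy between the separate, relaxed molecules of the two sides at ωB97M-V/def2-TZVP//B3LYP-D3(BJ)/def2-SVP in the gas phase on path 1, -43.7 kcal/mol, and that on path 2, -43.5 kcal/mol, are about the same.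

What does each path look like at its saddle point? Charges are IAO charges and bond orders are Wiberg bond orders in the IAO basis, at B3LYP-D3(BJ)/def2-SVP. Path 1 shows C6-O12 at 1.94 Å and C3-O12 at 2.01 Å and H12-O2 at 1.43 Å and O12-H12 at 1.07 Å and O12-O4 at 1.88 Å at the transition state of path 1. Path 2 shows C8-O12 at 2.22 Å and C7-O12 at 1.83 Å and H12-O2 at 1.52 Å and O12-H12 at 1.04 Å and O12-O4 at 1.86 Å at the transition state of path 2. The transition state is early in both paths. The two paths are about the same in the O12-H12 distance, the O12-O4 distance, the charge on O12, the charge on H12, the charge on O4 and the charge on O2, all at the transition state.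

Next, the ring carbons, starting with the bond that carries two hydrogens. C6-O12 at the transition state of path 1, 1.94 Å, is shorter than C3-O12, 2.01 Å, and at the transition state of path 1, C6-O12 is further along than O12-H12. On the chlorinated bond, C8-O12 at the transition state of path 2, 2.22 Å, is longer than C7-O12, 1.83 Å. O12-O4 is further along than C8-O12 at the transition state of path 2.

Then the hydrogen on its way across. At the transition state of path 1, H12-O2 and O12-H12 are about equally far along, and H12-O2 and O12-H12 are about equally far along at the transition state of path 2. H12-O2 at the transition state of path 1, 1.43 Å, is shorter than that bond at the transition state of path 2, 1.52 Å.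

Does the barrier go along with the distance from H12 to O2 here?

In this pair the lower barrier in electronic energy above the separated molecules at ωB97M-V/def2-TZVP//B3LYP-D3(BJ)/def2-SVP in the gas phase goes with the shorter H12-O2 distance at the transition state.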